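How high is the barrier of this step, when one saddle point can be quoted as so many different values?

Begin with what sits on the reacting atoms: `C[C:1]#[N+:7][S-:3].CC[C:9]#[C:2]C(=O)OC>>CC[c:9]1[c:1](C)[n:7][s:3][c:2]1C(=O)OC`. In `C[C:1]#[N+:7][S-:3]`, C1 carries a methyl group and N7 stands between C1 and S3. In `CC[C:9]#[C:2]C(=O)OC`, a triple bond joins C9 and C2, with the ethyl group on C9 and the ester group on C2. C1-C9 and S3-C2 are the new bonds. The product `CCc1c(C)nsc1C(=O)OC` holds a five-membered ring.

As drawn, from left to right, this step is a 1,3-dipolar cycloaddition of a nitrile sulfide to an alkyne.

From the structures alone, one would expect a dipole with a large, soft sulfur to be a good nucleophilic partner. The forecaster reasoned that the ester group would pull electron density from the triple bond and narrow the frontier-orbital gap. It mistook C2 for the more electrophilic end of that bond, which is in fact C9, the carbon beta to the ester, and so expected C2 to be a natural site for the sulfur. The forecaster concluded that these effects should ease the climb. It expected a downhill reaction because two pi bonds would be traded for two sigma bonds and the high-energy dipole would be consumed, and the new ring should add aromatic stabilisation.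

Before any energy, note that barriers are counted from the separated molecules; unless something else is named they are given in electronic energy, in the gas phase, at ωB97M-V/def2-TZVP//B3LYP-D3(BJ)/def2-SVP. The calculation gives a barrier in electronic energy above the separated molecules at ωB97M-V/def2-TZVP//B3LYP-D3(BJ)/def2-SVP in the gas phase that comes to 12.0 kcal/mol. On that climb, the blind forecast of 11.0 kcal/mol for the barrier in electronic energy above the separated molecules at ωB97M-V/def2-TZVP//B3LYP-D3(BJ)/def2-SVP in the gas phase came out 1.0 kcal/mol too low, which counts as a hit.

Now go from one kind of energy to the next. The first correction brings a barrier in electronic energy with zero-point energy above the separated molecules at ωB97M-V/def2-TZVP//B3LYP-D3(BJ)/def2-SVP in the gas phase that comes to 12.8 kcal/mol. The enthalpy of activation is the heat content of the saddle point minus that of the starting molecules, with zero-point and thermal motion counted in. Here the calculation finds a barrier in enthalpy above the separated molecules at ωB97M-V/def2-TZVP//B3LYP-D3(BJ)/def2-SVP in the gas phase that comes to 12.4 kcal/mol. Then comes a barrier in free energy (harmonic, 1 atm) above the separated molecules at ωB97M-V/def2-TZVP//B3LYP-D3(BJ)/def2-SVP in the gas phase that comes to 25.3 kcal/mol. Treating the low modes separately leads to a barrier in free energy (low modes after Grimme, 1 atm) above the separated molecules at ωB97M-V/def2-TZVP//B3LYP-D3(BJ)/def2-SVP in the gas phase that comes to 25.5 kcal/mol. A change of standard state brings a barrier in free energy (harmonic, 1 M) above the separated molecules at ωB97M-V/def2-TZVP//B3LYP-D3(BJ)/def2-SVP in the gas phase that comes to 23.4 kcal/mol. Both changes at once leave a barrier in free energy (low modes after Grimme, 1 M) above the separated molecules at ωB97M-V/def2-TZVP//B3LYP-D3(BJ)/def2-SVP in the gas phase that comes to 23.6 kcal/mol.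

Next, hold the structures still and change the method: on the geometries optimised at B3LYP-D3(BJ)/def2-SVP, the saddle point's and those of the minima on both sides, the barrier in electronic energy above the separated molecules in the gas phase comes to 7.2 kcal/mol at B3LYP-D3(BJ)/def2-SVP, 9.5 kcal/mol at B3LYP-D3(BJ)/def2-TZVP, 12.2 kcal/mol at M06-2X/6-31G(d), 7.1 kcal/mol at PBE0-D3(BJ)/def2-SVP and 12.0 kcal/mol at ωB97M-V/def2-TZVP. Each method can also be set beside the one that made the geometries. Set against B3LYP-D3(BJ)/def2-SVP, B3LYP-D3(BJ)/def2-TZVP//B3LYP-D3(BJ)/def2-SVP raises the barrier, counted from the separated molecules, by 2.3 kcal/mol, both in electronic energy in the gas phase. In the second comparison, set against B3LYP-D3(BJ)/def2-SVP, M06-2X/6-31G(d)//B3LYP-D3(BJ)/def2-SVP raises the barrier, counted from the separated molecules, by 5.0 kcal/mol, both in electronic energy in the gas phase. In the third, set against B3LYP-D3(BJ)/def2-SVP, PBE0-D3(BJ)/def2-SVP//B3LYP-D3(BJ)/def2-SVP moves the barrier, counted from the separated molecules, by 0.0 kcal/mol, which counts as about the same, both in electronic energy in the gas phase.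

The medium comes last, and going from the gas phase to a conductor-like polarizable continuum model of acetonitrile at B3LYP-D3(BJ)/def2-SVP, in electronic energy, raises the barrier, counted from the separated molecules, by 2.4 kcal/mol. For the second model of that solvent, going from the gas phase to the SMD (solvation model based on density) continuum model of acetonitrile at B3LYP-D3(BJ)/def2-SVP, in electronic energy, raises the barrier, counted from the separated molecules, by 3.0 kcal/mol. Turning to the other solvent, going from the gas phase to a conductor-like polarizable continuum model of toluene at B3LYP-D3(BJ)/def2-SVP, in electronic energy, raises the barrier, counted from the separated molecules, by 1.3 kcal/mol. In its second model, going from the gas phase to the SMD (solvation model based on density) continuum model of toluene at B3LYP-D3(BJ)/def2-SVP, in electronic energy, raises the barrier, counted from the separated molecules, by 2.8 kcal/mol.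

Where does the step lead? The path closes with a -75.5 kcal/mol reaction energy in electronic energy between the minima at the two ends of the path at B3LYP-D3(BJ)/def2-SVP in the gas phase. The calculation adds a -82.2 kcal/mol reaction energy in electronic energy between the minima at the two ends of the path at ωB97M-V/def2-TZVP//B3LYP-D3(BJ)/def2-SVP in the gas phase. The step also shows a -87.8 kcal/mol reaction energy in electronic energy between the separate, relaxed molecules of the two sides at ωB97M-V/def2-TZVP//B3LYP-D3(BJ)/def2-SVP in the gas phase. The blind forecast of -65.0 kcal/mol for the reaction energy in electronic energy between the separate, relaxed molecules of the two sides at ωB97M-V/def2-TZVP//B3LYP-D3(BJ)/def2-SVP in the gas phase came out 22.8 kcal/mol too high.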